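Student: Which bonds change in this step, and what margin goes with its barrier?

Tutor: Read the groups at the reacting atoms straight off the drawing: `CC[C:1]#[N+:9][CH2-:7].C1CC1[N:4]=[CH2:2]>>CC[C:1]1=[N:9][CH2:7][N:4](C2CC2)[CH2:2]1`. The step drawn here, read from left to right, is a 1,3-dipolar cycloaddition of a nitrile ylide to an imine. In the nitrile ylide, C1 carries an ethyl group and is joined by a triple bond to N9, which bears the formal positive charge. N9 is bonded to C7, a methylene end with two hydrogens and the formal negative charge. In the imine, C2 is a methylene end as well, double-bonded to N4, and N4 carries a cyclopropyl group. Two bonds form: C1-C2 joins the ethyl-bearing carbon of the ylide to the imine carbon, and C7-N4 joins the methylene end of the ylide to the imine nitrogen. C2-N4 drops to a single bond. The triple bond of the ylide appears as a double bond in the product. The product is a five-membered ring made of C1, N9, C7, N4 and C2, and it carries no formal charges. N4 now has three single bonds: to C7, to C2 and to its cyclopropyl group.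

Barriers are heights above the separated molecules; the structures are the gas-phase ones throughout, and a solvent model is laid on them in single-point calculations; one level serves throughout, B3LYP-D3(BJ)/def2-SVP, and the energies are electronic. For this step the calculation gives a barrier of 2.9 kcal/mol in the gas phase and of 3.6 kcal/mol in a conductor-like polarizable continuum model of toluene, and the shift is +0.7 kcal/mol. Looking at all 31 counted steps of this class, the shifts centre on a median of +0.9 kcal/mol, with eight of ten inside +0.4 kcal/mol to +1.6 kcal/mol; this step is one of the counted; it lies within that span. As for a further step of this class, the barrier in the conductor-like model of toluene is estimated as the one in the gas phase plus 0.9 kcal/mol; the margin that goes with the estimate is 0.7 kcal/mol (so far does the span reach from its median); no error of a continuum model is in that margin, only the spread of the shift; with 0.7 kcal/mol of margin on 0.9 kcal/mol, eight cases of ten share the sign of the shift, while its size runs from +0.4 kcal/mol to +1.6 kcal/mol: which way is settled, how far is not. On the present step 2.9 kcal/mol plus 0.9 kcal/mol comes out at 3.8 kcal/mol; the barrier computed in the conductor-like model of toluene is 3.6 kcal/mol; the gap, 0.2 kcal/mol, lies inside the margin; the barrier in the gas phase, left as it is, lies 0.7 kcal/mol from the value computed in the conductor-like model of toluene.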